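`N#CC/[CH:8]=[S+:9]/[O-:5].FC(F)(F)[C:2]#[CH:4]`

Exam question: how high is the barrier of the step below, and how does its value depend on the kind of energy and on the starting point of the count?

In the sulfine, C8 carries a hydrogen and the cyanomethyl group and is double-bonded to the positive sulfur S9, which bears the negative oxygen O5. In the alkyne, C2 carries the trifluoromethyl group and C4 carries a hydrogen. The reaction as drawn is `N#CC/[CH:8]=[S+:9]/[O-:5].FC(F)(F)[C:2]#[CH:4]>>N#CC[C@H:8]1[S:9][O:5][C:2](C(F)(F)F)=[CH:4]1`. C8-C4 and O5-C2 are the two new bonds. C8-S9 drops to a single bond, and C4-C2 is drawn as a double bond in the product. The product holds a ring of five atoms.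

The step drawn here, read from left to right, is a 1,3-dipolar cycloaddition of a sulfine (a thiocarbonyl oxide) to an alkyne.

The forecaster reasoned that the trifluoromethyl group would make the alkyne strongly electron poor. It expected the cyanomethyl group to make the dipole less reactive. The forecaster reasoned that a polarity match between this alkyne and the carbon end of the dipole should ease the barrier. It thought sulfines were not especially strong dipoles, and it expected the small terminal alkyne to gain little from further contacts. For the energy of the whole step, the forecaster argued that trading a sulfine pi bond and an alkyne pi bond for two sigma bonds would release energy. It expected the ring double bond, with its trifluoromethyl group and ring oxygen, to add some stabilisation. The weak sulfur-oxygen single bond and the lost charge stabilisation of the sulfine should cost energy in return.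

To put numbers on the step, unless something else is named, an energy here is an electronic energy at ωB97M-V/def2-TZVP on geometries from B3LYP-D3(BJ)/def2-SVP in the gas phase, and a barrier is counted from the separated molecules. The calculation gives an 18.6 kcal/mol barrier in electronic energy above the separated molecules at ωB97M-V/def2-TZVP//B3LYP-D3(BJ)/def2-SVP in the gas phase. On this barrier, the blind forecast of 19.0 kcal/mol for the barrier in electronic energy above the separated molecules at ωB97M-V/def2-TZVP//B3LYP-D3(BJ)/def2-SVP in the gas phase was 0.4 kcal/mol too high, which counts as a hit.

The next question is the kind of energy. Zero-point energy is the vibrational energy that a molecule keeps even in its lowest state. Once it is included, the saddle point has a 19.5 kcal/mol barrier in electronic energy with zero-point energy above the separated molecules at ωB97M-V/def2-TZVP//B3LYP-D3(BJ)/def2-SVP in the gas phase. Enthalpy comes next, with a 19.1 kcal/mol barrier in enthalpy above the separated molecules at ωB97M-V/def2-TZVP//B3LYP-D3(BJ)/def2-SVP in the gas phase. Free energy brings a 31.6 kcal/mol barrier in free energy (harmonic, 1 atm) above the separated molecules at ωB97M-V/def2-TZVP//B3LYP-D3(BJ)/def2-SVP in the gas phase. A change of standard state yields a 29.7 kcal/mol barrier in free energy (harmonic, 1 M) above the separated molecules at ωB97M-V/def2-TZVP//B3LYP-D3(BJ)/def2-SVP in the gas phase. The treatment of the low modes then gives a 32.4 kcal/mol barrier in free energy (low modes after Grimme, 1 atm) above the separated molecules at ωB97M-V/def2-TZVP//B3LYP-D3(BJ)/def2-SVP in the gas phase. With both changes made, the saddle point carries a 30.5 kcal/mol barrier in free energy (low modes after Grimme, 1 M) above the separated molecules at ωB97M-V/def2-TZVP//B3LYP-D3(BJ)/def2-SVP in the gas phase.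

The question after that is the starting point of the count. A second start yields a 22.8 kcal/mol barrier in electronic energy above the complex of the two partners at ωB97M-V/def2-TZVP//B3LYP-D3(BJ)/def2-SVP in the gas phase. The same start with free energy yields a 24.8 kcal/mol barrier in free energy (low modes after Grimme, 1 M) above the complex of the two partners at ωB97M-V/def2-TZVP//B3LYP-D3(BJ)/def2-SVP in the gas phase.

The step leads to the ring product. The step has a reaction energy in electronic energy between the separate, relaxed molecules of the two sides at ωB97M-V/def2-TZVP//B3LYP-D3(BJ)/def2-SVP in the gas phase that comes to -59.4 kcal/mol. The path has a reaction energy in electronic energy between the minima at the two ends of the path at ωB97M-V/def2-TZVP//B3LYP-D3(BJ)/def2-SVP in the gas phase that comes to -55.2 kcal/mol. The same path has a reaction energy in electronic energy between the minima at the two ends of the path at B3LYP-D3(BJ)/def2-SVP in the gas phase that comes to -65.1 kcal/mol. The blind forecast of -32.0 kcal/mol for the reaction energy in electronic energy between the separate, relaxed molecules of the two sides at ωB97M-V/def2-TZVP//B3LYP-D3(BJ)/def2-SVP in the gas phase was 27.4 kcal/mol too high.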